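Start with what sits on the reacting atoms of the two molecules in `O=[C:5]=[C:4](Cl)Cl.CC(C)([N+](=O)[O-])[C:7]#[CH:1]>>CC(C)([N+](=O)[O-])[C:7]1=[CH:1][C:4](Cl)(Cl)[C:5]1=O`. The ketene `O=[C:5]=[C:4](Cl)Cl` is a chain of three heavy atoms: an oxygen double-bonded to C5, and C5 double-bonded to C4, with C4 bearing two chlorines. The alkyne `CC(C)([N+](=O)[O-])[C:7]#[CH:1]` has its triple bond between C1 and C7. C1 is the terminal end and bears one hydrogen. C7 bears a carbon that holds two methyl groups and a nitro group. The step drawn here, read from left to right, is a [2+2] cycloaddition of a ketene with an alkyne to a cyclobutenone. Two new bonds join the molecules. C4-C1 forms between the chlorine-bearing carbon of the ketene and the hydrogen-bearing end of the alkyne. C5-C7 forms between the central carbon of the ketene and the alkyne carbon that bears the nitro-substituted carbon. C4-C5 drops to a single bond. C7-C1 drops to a double bond. The product `CC(C)([C:7]1=[CH:1][C:4](Cl)(Cl)[C:5]1=O)[N+](=O)[O-]` is a four-membered carbon ring, with the ketone at C5 next to the dichlorinated C4, and the ring double bond between C1 and C7. Harmonic frequencies, geometries and energies all come from B3LYP-D3(BJ)/def2-SVP; ideal gases, 1 atm each, 298.15 K; both barriers are heights above the separated molecules; throughout this class two molecules meet at the saddle point. A Gibbs free energy of activation adds to the electronic barrier the changes in zero-point energy, thermal enthalpy and, times minus the temperature, entropy. For this step the calculation gives 11.1 kcal/mol in electronic energy and 23.6 kcal/mol in free energy: its correction is +12.5 kcal/mol. Two molecules become one unit at the saddle point, so free motion turns into vibration: the entropy term alone comes to +12.6 kcal/mol. Four in five of 102 counted steps of the class show a correction from +10.4 kcal/mol to +14.0 kcal/mol, median +12.4 kcal/mol; this step's correction lies inside that range. With only the electronic barrier of a further step in hand: add 12.4 kcal/mol, keep 2.0 kcal/mol as margin; at least four of five counted steps lay inside. Tried on this step: 11.1 kcal/mol and 12.4 kcal/mol add up to 23.5 kcal/mol; the calculation gives 23.6 kcal/mol: 0.1 kcal/mol off, inside the margin.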